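`FC(F)(F)c1ccc(/[CH:4]=[CH:7]/[CH2:5][SiH3:8])cc1>>FC(F)(F)c1ccc([C@@H:4]([CH:7]=[CH2:5])[SiH3:8])cc1`

`CC(=O)O/[CH:4]=[CH:7]/[CH2:5][SiH3:8]>>CC(=O)O[C@H:4]([CH:7]=[CH2:5])[SiH3:8]`

The pair shown is made of two reactions of a single class: each time, from left to right as drawn, a 1,3-silyl shift of an allylsilane.

The single change between the two structures is the group on C4: a 4-(trifluoromethyl)phenyl ring in the 4-(trifluoromethyl)phenyl member, an acetoxy group in the acetoxy member. On the left-hand side of each reaction stands an allylsilane: the silyl silicon Si8 is bonded to the methylene carbon C5, C5 to C7, and C7 to C4 by a double bond. On the right-hand side stands its isomer, with Si8 on C4 and a terminal methylene at C5. C4 there carries silicon, hydrogen, C7 and the changed group, so it is a stereocentre, drawn as one configuration in each member. In both members, the right-hand side has the new bond Si8-C4, and Si8-C5 is lost. C5-C7 rises to a double bond, and C7-C4 drops to a single bond. The changed group sits on C4 on both sides, directly on an atom whose bonds change. The 4-(trifluoromethyl)phenyl group is attached there through a ring carbon, with the trifluoromethyl group further off, at the opposite ring position. The acetoxy group is attached through its ester oxygen, with its carbonyl carbon and methyl group further off.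

In the solvent model no structure is relaxed again: reactants and products stand as optimised in the gas phase; what is compared throughout is the electronic reaction energy at B3LYP-D3(BJ)/def2-SVP; both reaction energies are defined alike: the difference between the reactant and the product, each at its lowest located minimum, with the left-hand side subtracted; reaction energies are ranked with their signs, the more negative being the lower, and not ranked at 1.0 kcal/mol or less apart. In the gas phase the reaction energy of the 4-(trifluoromethyl)phenyl member is 6.5 kcal/mol and that of the acetoxy member 5.2 kcal/mol; the difference comes to 1.3 kcal/mol, and the lower value belongs to the acetoxy member. Taken in a conductor-like polarizable continuum model of toluene, the reaction energy is 6.5 kcal/mol in the 4-(trifluoromethyl)phenyl member's case and 5.2 kcal/mol in the acetoxy member's: the acetoxy member is lower in reaction energy by 1.3 kcal/mol. The difference, the acetoxy member's reaction energy less the 4-(trifluoromethyl)phenyl member's, is itself a reaction energy: that of a formal exchange, the acetoxy member's reaction run forwards and the 4-(trifluoromethyl)phenyl member's run backwards. Putting the conductor-like model of toluene in place of the gas phase shifts the 4-(trifluoromethyl)phenyl member's reaction energy by 0.0 kcal/mol and the acetoxy member's by 0.0 kcal/mol; the difference is -1.3 kcal/mol both times: unchanged to the tenth. The count for this class covers 253 pairs built from 195 reactions: the median sizes are 0.1 kcal/mol for the shift of a reaction energy and 0.1 kcal/mol for the change of a difference; in eight pairs out of ten the change stays at 0.3 kcal/mol or less; of 141 pairs with a lower member in the gas phase, that member is still the lower in the conductor-like model of toluene in 135, the other one in none, and the call is too close in 6; this pair was itself counted for the class. Looking ahead to the next pair of this class, the difference in the gas phase is kept as the estimate in the conductor-like model of toluene, with 0.3 kcal/mol either way covering eight cases out of ten; the ranking is kept in 135 of 141 ranked pairs; here the difference is no steadier than a single reaction energy, whose median shift is 0.1 kcal/mol against 0.1 kcal/mol; what is measured is the change of medium, not the error of the continuum model. The rule holds exactly here: the difference is the same to the tenth at both settings; in the gas phase as in the conductor-like model of toluene, the lower reaction energy belongs to the acetoxy member.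

How often such an estimate holds was counted on some computed cases of the class; for further cases it may hold less often.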